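Which bonds have to be made and broken in `C/[N+:6]([CH2-:2])=[CH:9]/[C:1](C)=O.CC[C:3]#[C:5]C>>CC[C:3]1=[C:5](C)[CH2:2][N:6](C)[C@H:9]1[C:1](C)=O`?

The step drawn here, read from left to right, is a 1,3-dipolar cycloaddition of an azomethine ylide to an alkyne. C9-C3 and C2-C5 are the two bonds that form, and no bond breaks. Take the partners one at a time. The ylide `[CH2-:2]/[N+:6](C)=[CH:9]\[C:1](C)=O` has a formal positive charge on N6, which bears a methyl group, is double-bonded to C9 and is single-bonded to C2. C2 is a methylene end with a formal negative charge. C9 carries one hydrogen and an acetyl group, whose carbonyl carbon is C1. The alkyne `C[C:5]#[C:3]CC` has a triple bond between C3, which bears an ethyl group, and C5, which bears a methyl group. In the product `CC[C:3]1=[C:5](C)[CH2:2][N:6](C)[C@H:9]1[C:1](C)=O`, C3-C5 is a double bond, and C3, C5, C2, N6 and C9 make up a five-membered ring. Both formal charges are gone, N6 is an uncharged nitrogen single-bonded to C9, and C9 is a stereocentre, drawn with one defined configuration.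

Every barrier is taken from the separated molecules; all barriers rest on electronic energies from B3LYP-D3(BJ)/def2-SVP; nothing was optimised in a solvent model: the gas-phase geometries are kept, and the energy in such a model is computed on them as they are. For this step a barrier of 5.7 kcal/mol in the gas phase stands beside one of 7.3 kcal/mol in a conductor-like polarizable continuum model of toluene: the change of medium shifts the barrier by +1.6 kcal/mol. Among the steps counted for the class, 142 in all, the median of the shifts is +1.4 kcal/mol, and +1.0 kcal/mol to +1.7 kcal/mol is the span of eight in ten; this step, itself counted, lies within that span. Where a further step of this class comes in, add 1.4 kcal/mol to the value in the gas phase, and the result estimates that step's barrier in the conductor-like model of toluene; the margin that goes with the estimate is 0.4 kcal/mol (so far does the span reach from its median); the margin is as wide as the shift scatters in the class and says nothing of a model's accuracy. For the step at hand, 5.7 kcal/mol plus 1.4 kcal/mol gives 7.1 kcal/mol, while the conductor-like model of toluene gives 7.3 kcal/mol; the two lie 0.2 kcal/mol apart, inside the margin; had nothing been added, 1.6 kcal/mol would lie between the two.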